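At the transition state between this alkene and furan, are the two new carbon-carbon bonds equally long? The reaction as drawn is `O(c1c(cccc1OC)/[CH:5]=[CH:2]/C(=O)c1cc(NC(Nc2ccccc2)=O)ccc1)C.[cH:1]1[cH:6][cH:7][cH:3]o1>>c1ccc(cc1)NC(Nc1cccc(c1)C([C@H:2]1[C@@H:1]2O[C@H:3]([C@@H:5]1c1cccc(OC)c1OC)[CH:7]=[CH:6]2)=O)=O`. The drawing shows a Diels-Alder reaction.

In the substrate, C5 and C2 are the two carbons of the alkene. C5 bears a benzene ring with two adjacent methoxy groups, and C2 bears the ketone carbonyl group, whose other neighbour is a benzene ring carrying a urea group. The furan offers C3 and C1, the two ring carbons bonded to oxygen, with C7 and C6 on the far side of the ring. Between the drawn structures, C5-C3 forms and C2-C1 forms. C5-C2 drops to a single bond, C3-C7 and C6-C1 each drop to a single bond, and C7-C6 turns into a double bond. In the product the oxygen is bonded to C1 and C3, as in the furan. The groups on C5 and C2 differ, while C3 and C1 each carry one hydrogen. OrbMol v2 (a neural network potential) supplied both geometries and energies. The potential aims to copy ωB97M-V with def2-TZVPD. Geometries and energies both include a correction from a small network trained on similar steps at the potential's target DFT level.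

How long is each forming bond at the transition state? In the optimised structure, C5-C3 in the transition state, 1.98 Å, is shorter than C2-C1, 2.19 Å. From here on, bond orders (Wiberg) and charges come from GFN2-xTB. What are the bond orders of these two bonds? The forming bonds carry a C5-C3 bond order of 0.45 in the transition structure and a C2-C1 bond order of 0.32. For the alkene carbons themselves, the same structure has a C5-C2 bond order of 1.35. Around the furan ring, it has a C3-C7 bond order of 1.26, a C6-C1 bond order of 1.30 and a C7-C6 bond order of 1.58.

Which of the two molecules gives electrons to the other? The furan has given up electron density at the transition state, and the substrate has taken up electron density at the transition state.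

How large is the barrier, and where does the step finish? Gas-phase electronic energy is meant, counted from the isolated molecules. The computation finds a barrier that comes to 17.2 kcal/mol. For the whole step it gives a reaction energy of -11.5 kcal/mol, between the separated, relaxed molecules of the two sides. The barrier comes from a single starting conformer. The carbonyl group on the alkene lies under the diene (endo), and the other approach is not told here.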